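Groups on the reacting atoms, straight off the drawing `C[C:6]#[N+:1][N-:3][C:4](c1cc(F)cc(F)c1)=[O:9]>>C[c:6]1[n:1][n:3][c:4](-c2cc(F)cc(F)c2)[o:9]1`: a methyl group on C6, and on C4 a phenyl ring with two fluorine atoms, each meta to the ring carbon bonded to C4. The step drawn here, read from left to right, is a ring closure of an N-acyl nitrile imine to a 1,3,4-oxadiazole.

Left side, `C[C:6]#[N+:1][N-:3][C:4](=[O:9])c1cc(F)cc(F)c1`: the one ring in it is that phenyl ring. Everything that reacts lies in an open chain of five atoms, running C6, N1, N3, C4, O9. C6 is joined to N1 by a triple bond and has the methyl group as its other neighbour. N1 carries the formal plus charge and N3, right next to it, the formal minus charge, so the molecule is neutral overall. N3 has no hydrogen and is bonded to N1 and C4. C4 is a carbonyl carbon: a double bond to O9, a single bond to N3, a single bond to the phenyl ring. O9 is the chain's far end and has no other neighbour.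

Note for later: C6 and O9 are the two ends of that chain, so one new bond closes a ring. C6-O9 forms, and no bond breaks. No hydrogen moves and no atom leaves, which makes this an isomerisation. Written with localised bonds, N3-C4 rises to a double bond, C4-O9 drops to a single bond, and C6-N1 drops to a double bond. Nothing inside the methyl group or the phenyl ring changes.

Right side, `C[c:6]1[n:1][n:3][c:4](-c2cc(F)cc(F)c2)[o:9]1`: new is a five-membered ring with O9 bridging C6 and C4, and the formal charges are gone.

Counted from the reactant at its lowest located minimum: electronic energies, gas phase, geometries from B3LYP-D3(BJ)/def2-SVP throughout. The barrier of this step: 8.5 kcal/mol at M06-2X/def2-TZVP; 5.2 kcal/mol at ωB97M-V/def2-TZVP; the move, -3.3 kcal/mol. Eight of ten of the 97 steps of its class computed alike show a move between -3.4 kcal/mol and -3.1 kcal/mol, with a median of -3.2 kcal/mol: this step lies inside that span. A next step of this class computed alike: its barrier at M06-2X/def2-TZVP plus the class's median, give or take 0.2 kcal/mol, is what to expect at ωB97M-V/def2-TZVP: it held in eight of ten or more of these steps. For this step the sum is 5.3 kcal/mol and the barrier at ωB97M-V/def2-TZVP 5.2 kcal/mol: 0.1 kcal/mol apart, within the allowance; with nothing added the two barriers lie 3.3 kcal/mol apart; this step is one of the 97 steps counted.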